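How close can somebody come to this step's barrier and transition state with only the structures to look at?

Let us begin with what the forecaster could see, and what not. It had the drawn structures and the list of bonds that change, and it had no number from the calculation. The step as drawn is `c1coc([C:8]2=[CH:4][C@H:5]3O[C@@H:9]2[CH:7]=[CH:6]3)c1>>[CH:6]#[CH:7].c1coc(-[c:8]2[cH:9]o[cH:5][cH:4]2)c1`. As drawn, from left to right, this step is a retro-Diels-Alder loss of an alkyne from a 7-oxanorbornadiene to a furan.

Read the reactant slowly. C5 and C9 are the two bridgehead carbons, joined through the ring oxygen. C5 is bonded to C6, C9 is bonded to C7, and C6 and C7 share a double bond. The furyl group stands on C8, which is bonded to C9 and double-bonded to C4. When C5-C6 and C9-C7 break, C6 and C7 leave as the alkyne. The ring of C4, C5, oxygen, C9 and C8 remains as a furan with the furyl group on C8.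

The forecaster pictured both breaking bonds stretched to roughly the same degree at the transition state. It reasoned that delocalization toward the furyl group should build up sooner on the C9 side, so C9-C7 should end up slightly longer than C5-C6, but that premise is mistaken: it is a radical or charge developing at C5, not at C9, that can spread into the furyl group. The forecaster argued that losing the alkyne from this oxygen-bridged ring should be considerably easier than from an all-carbon analogue. It also reasoned that the conjugating furyl group should ease the barrier a little further. The forecaster thought that the stabilisation of the new furan ring would arrive only in the final part of the path. It judged that the overall energy balance would keep the transition state from looking like the products. The forecaster concluded that the transition state should be central.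

Now to the calculation, and to the energies. The level is PBE0-D3(BJ)/def2-TZVP//B3LYP-D3(BJ)/def2-SVP in the gas phase and the energies are given in electronic energy, unless something else is named; a barrier is counted from the minimum at the reactant end of the path. The step as a whole carries a reaction energy in electronic energy between the minima at the two ends of the path at PBE0-D3(BJ)/def2-TZVP//B3LYP-D3(BJ)/def2-SVP in the gas phase that comes to 18.6 kcal/mol. For the climb to the saddle point, the calculation gives a 41.5 kcal/mol barrier in electronic energy above the minimum at the reactant end of the path at PBE0-D3(BJ)/def2-TZVP//B3LYP-D3(BJ)/def2-SVP in the gas phase. The blind forecast of 32.0 kcal/mol for the barrier in electronic energy above the minimum at the reactant end of the path at PBE0-D3(BJ)/def2-TZVP//B3LYP-D3(BJ)/def2-SVP in the gas phase lies 9.5 kcal/mol under the calculated value.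

Next, the geometry. The path starts with C9-C7 measuring 1.55 Å at the reactant end of the path and C5-C6 measuring 1.55 Å. The saddle point has a single imaginary frequency of 560i cm-1. Of the stretching of the two breaking bonds in the imaginary mode, C9-C7 makes up 57%. On the C9 side, the optimised structure has C9-C7 measuring 2.08 Å at the transition state. The forecast of 2.24 Å for C9-C7 is 0.16 Å longer than the calculated value. On the C5 side stands C5-C6 measuring 2.24 Å. The forecast of 2.18 Å for C5-C6 is 0.06 Å shorter than the calculated value and counts as a hit. Set side by side, C9-C7 at the transition state, 2.08 Å, is shorter than C5-C6, 2.24 Å. The forecaster's guess that C9-C7 would be the longer of the two does not hold.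

Let us turn to the bonding at the saddle point. By bond order is meant the Wiberg bond order in the IAO basis, by charge the IAO charge, at B3LYP-D3(BJ)/def2-SVP. The two breaking bonds show a C9-C7 bond order of 0.42 at the transition state and a C5-C6 bond order of 0.35. C9-C7 stands at 56% of its change in bond order, and C5-C6 stands at 63% of its change in bond order. On average the two breaking bonds stand at 60% of their change in bond order. Inside the ring that stays behind, the calculation has a C9-C8 bond order of 1.24, a C4-C5 bond order of 1.34 and a C8-C4 bond order of 1.45. The departing pair of carbons shows a C6-C7 bond order of 2.49. Along the path the bonds change in one stage. The blind forecast that the transition state would be central holds: the transition state is central.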